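How high is the barrier for this ring to give up carbon monoxide, and how much does that number depend on the level of theory?

Let us start from the drawing: `F[C:8]1=[C:9](Cl)[C:1](=[O:5])[C:3](=[O:6])[O:10]1>>[O+:6]#[C-:3].F[C:8](=[O:10])[C:9](Cl)=[C:1]=[O:5]`. On the left stands a five-membered ring made of C8, C9, C1, C3 and O10. Fluorine sits on C8 and chlorine on C9, and these two carbons share the ring's double bond. C1 carries the carbonyl oxygen O5, C3 carries the carbonyl oxygen O6, and the two carbonyl carbons are neighbours. O10 links C3 to C8. On the right, C3 and O6 stand alone as carbon monoxide, so two bonds break: O10-C3 and C3-C1. In the open chain that remains, O10-C8 rises to a double bond, C9-C8 drops to a single bond, and C1-C9 rises to a double bond, while in the carbon monoxide C3-O6 rises to a triple bond.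

The step drawn here, read from left to right, is a loss of carbon monoxide from a furan-2,3-dione to an alpha-oxoketene.

The saddle point of this step and the minima on both sides were optimised at B3LYP-D3(BJ)/def2-SVP, and each other level here is a single point on those geometries. Three questions stand open. How high is the barrier at the level of the geometries? What does each single point give for this same saddle point? And what reaction energy comes with each level?

Energies are given in electronic energy at B3LYP-D3(BJ)/def2-SVP in the gas phase, unless something else is named, and a barrier is counted from the reactant at its lowest located minimum. For the ring and its saddle point, the calculation finds a barrier in electronic energy above the reactant at its lowest located minimum at B3LYP-D3(BJ)/def2-SVP in the gas phase that comes to 17.0 kcal/mol. The next single point yields a barrier in electronic energy above the reactant at its lowest located minimum at B3LYP/def2-SVP//B3LYP-D3(BJ)/def2-SVP in the gas phase that comes to 17.1 kcal/mol. A further one brings a barrier in electronic energy above the reactant at its lowest located minimum at M06-2X/6-311+G(d,p)//B3LYP-D3(BJ)/def2-SVP in the gas phase that comes to 16.1 kcal/mol. Beside it stands a barrier in electronic energy above the reactant at its lowest located minimum at M06-2X/def2-TZVP//B3LYP-D3(BJ)/def2-SVP in the gas phase that comes to 17.4 kcal/mol. Then comes a barrier in electronic energy above the reactant at its lowest located minimum at PBE0-D3(BJ)/def2-TZVP//B3LYP-D3(BJ)/def2-SVP in the gas phase that comes to 20.9 kcal/mol. The list closes with a barrier in electronic energy above the reactant at its lowest located minimum at ωB97X-D/def2-SVP//B3LYP-D3(BJ)/def2-SVP in the gas phase that comes to 21.3 kcal/mol.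

Now the reaction energies, with carbon monoxide and the open chain set against the ring. The optimised structures have a reaction energy of 8.6 kcal/mol in electronic energy between the separate, relaxed molecules of the two sides at B3LYP-D3(BJ)/def2-SVP in the gas phase. The single points start with a reaction energy of 5.7 kcal/mol in electronic energy between the separate, relaxed molecules of the two sides at B3LYP/def2-SVP//B3LYP-D3(BJ)/def2-SVP in the gas phase. Next stands a reaction energy of 1.5 kcal/mol in electronic energy between the separate, relaxed molecules of the two sides at M06-2X/6-311+G(d,p)//B3LYP-D3(BJ)/def2-SVP in the gas phase, and beside it a reaction energy of 3.1 kcal/mol in electronic energy between the separate, relaxed molecules of the two sides at M06-2X/def2-TZVP//B3LYP-D3(BJ)/def2-SVP in the gas phase. Then comes a reaction energy of 12.8 kcal/mol in electronic energy between the separate, relaxed molecules of the two sides at PBE0-D3(BJ)/def2-TZVP//B3LYP-D3(BJ)/def2-SVP in the gas phase. The list closes with a reaction energy of 9.8 kcal/mol in electronic energy between the separate, relaxed molecules of the two sides at ωB97X-D/def2-SVP//B3LYP-D3(BJ)/def2-SVP in the gas phase.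

That leaves your second point, the distance of each single point from the level of the geometries, which we take in the same order. To begin, set against B3LYP-D3(BJ)/def2-SVP, B3LYP/def2-SVP//B3LYP-D3(BJ)/def2-SVP moves the barrier, counted from the reactant at its lowest located minimum, by 0.1 kcal/mol, which counts as about the same, both in electronic energy in the gas phase. For the next one, set against B3LYP-D3(BJ)/def2-SVP, M06-2X/6-311+G(d,p)//B3LYP-D3(BJ)/def2-SVP moves the barrier, counted from the reactant at its lowest located minimum, by 0.9 kcal/mol, which counts as about the same, both in electronic energy in the gas phase. Moving along the list, set against B3LYP-D3(BJ)/def2-SVP, M06-2X/def2-TZVP//B3LYP-D3(BJ)/def2-SVP moves the barrier, counted from the reactant at its lowest located minimum, by 0.4 kcal/mol, which counts as about the same, both in electronic energy in the gas phase. Then, set against B3LYP-D3(BJ)/def2-SVP, PBE0-D3(BJ)/def2-TZVP//B3LYP-D3(BJ)/def2-SVP raises the barrier, counted from the reactant at its lowest located minimum, by 3.9 kcal/mol, both in electronic energy in the gas phase. Finally, set against B3LYP-D3(BJ)/def2-SVP, ωB97X-D/def2-SVP//B3LYP-D3(BJ)/def2-SVP raises the barrier, counted from the reactant at its lowest located minimum, by 4.3 kcal/mol, both in electronic energy in the gas phase.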